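The bonds to make and break, by label, in `c1coc(/[CH:3]=[CH:2]\[CH2:5][SiH3:8])c1>>c1coc([C@@H:3]([SiH3:8])[CH:2]=[CH2:5])c1`: Si8-C3 forms and Si8-C5 breaks. As drawn, from left to right, this step is a 1,3-silyl shift of an allylsilane.

The reactant is a furan ring, five ring atoms with one oxygen among them, carrying a three-carbon chain on a ring carbon next to that oxygen. The chain runs C3, C2, C5, and C3 is the atom bonded to the ring. C3 and C2 bear one hydrogen each, and the C2-C3 bond is drawn double, with the ring on C3 and C5 on C2 standing cis across it. C5 is a methylene carbon, bonded to C2 on one side and to silicon on the other. Si8 is the silicon of a silyl group: three hydrogens, plus the bond to C5. No atom carries a formal charge in either structure.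

Four bonds change between these labelled atoms. At one end of the chain, Si8-C5 breaks. At the other end, Si8-C3 forms, so the silyl group is bonded to the chain carbon that bears the ring. Between those two ends, C2-C3 drops to a single bond and C5-C2 rises to a double bond. The furan ring is drawn the same on both sides, and Si8 keeps its three hydrogens.

What is new in the product is a saturated C3 with four different partners, namely the ring, Si8, C2 and a hydrogen, drawn with one definite configuration, and a terminal vinyl group made up of C2 and C5.

B3LYP-D3(BJ)/def2-SVP, gas phase, for energies, geometries and harmonic frequencies alike; in this class one molecule passes through the saddle point, and both barriers count from the reactant at its lowest located minimum.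

The energy that vibrations keep at absolute zero, the zero-point energy, differs between starting point and saddle point: that difference is added.

In electronic energy 49.5 kcal/mol, with zero-point energy 48.1 kcal/mol: this reaction's correction comes to -1.4 kcal/mol.

Over 145 counted reactions of the class: a median of -1.1 kcal/mol, -1.3 kcal/mol to -0.9 kcal/mol for four in five.

For a further reaction of the class: its electronic barrier less 1.1 kcal/mol, margin 0.2 kcal/mol: enough in at least four of five counted reactions.

Here: 48.4 kcal/mol with the median correction, 48.1 kcal/mol by the calculation: 0.3 kcal/mol apart, outside the margin.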